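`COc1cccc([C:5]2=[CH:7][CH2:6][C:2](=[O:8])[C@H:3]2C)c1`

Two bonds have to break here: C6-C2 and C3-C2, the two ring bonds of the carbonyl carbon C2. Other bonds have to change with them. C6-C7 rises to a double bond, C5-C3 rises to a double bond, and C7-C5 drops to a single bond. C2 and O8 leave as carbon monoxide, and their double bond in the ketone is drawn as a triple bond on the product side.

The starting ketone, `COc1cccc([C:5]2=[CH:7][CH2:6][C:2](=[O:8])[C@H:3]2C)c1`, is a five-membered ring. Its methyl group stands on C3 and its methoxyphenyl group on C5. Written with its labels, the change on one path is `COc1cccc([C:5]2=[CH:7][CH2:6][C:2](=[O:8])[C@H:3]2C)c1>>COc1cccc(/[C:5]([CH:7]=[CH2:6])=[CH:3]\C)c1.[C-:2]#[O+:8]`, and on the other it is `COc1cccc([C:5]2=[CH:7][CH2:6][C:2](=[O:8])[C@H:3]2C)c1>>COc1cccc(/[C:5]([CH:7]=[CH2:6])=[CH:3]/C)c1.[C-:2]#[O+:8]`.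

What exactly is the fork? Both paths start from that one ketone, both release carbon monoxide, and each breaks C6-C2 and C3-C2. They part at the C5-C3 double bond: the Z-alkene path ends in the diene `C=C/C(=C/C)c1cccc(OC)c1`, the E-alkene path in the diene `C=C/C(=C\C)c1cccc(OC)c1`.

Three things have to be known before anything can be said about them. How far have the two breaking bonds stretched at each transition state? Does one break run ahead of the other? How high does each barrier stand above the shared reactant?

The optimised saddle points take up the stretching. One of them shows lengths of 2.13 Å for C6-C2 and 2.10 Å for C3-C2 at the Z-alkene transition state. The other shows lengths of 2.29 Å for C6-C2 and 2.01 Å for C3-C2 at the E-alkene transition state. A distance in ångström leaves a further question open: how much of each bond's change in order has happened at that point? The bond orders are of Wiberg's kind, in the IAO basis, at B3LYP-D3(BJ)/def2-SVP. In the calculation, C6-C2 has made 59% of its change in bond order at the Z-alkene transition state, and C3-C2 has made 57% of its change in bond order. Turning to the E-alkene path, C6-C2 has made 67% of its change in bond order at the E-alkene transition state, and C3-C2 has made 52% of its change in bond order. Where on the path do these saddle points lie? The transition state is central in both paths.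

Only now can heights be asked about. Unless something else is named, an energy here is an electronic energy at ωB97M-V/def2-TZVP on geometries from B3LYP-D3(BJ)/def2-SVP in the gas phase, and a barrier is counted from the reactant at its lowest located minimum. How high are the two barriers, measured from that one reactant? Going from the E-alkene path to the Z-alkene path lowers the barrier in electronic energy above the reactant at its lowest located minimum at ωB97M-V/def2-TZVP//B3LYP-D3(BJ)/def2-SVP in the gas phase by 4.5 kcal/mol, from 60.2 kcal/mol to 55.7 kcal/mol. With those two numbers standing, the Z-alkene path is favoured over the E-alkene path, of the paths computed.

Do the two paths also differ on the product side? Here, the reaction energy in electronic energy between the separate, relaxed molecules of the two sides at ωB97M-V/def2-TZVP//B3LYP-D3(BJ)/def2-SVP in the gas phase on the E-alkene path, 26.8 kcal/mol, is higher than that on the Z-alkene path, 25.3 kcal/mol.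

What sets the two saddle points apart? The bond to check next is C6-C2. C6-C2 at the Z-alkene transition state, 2.13 Å, is shorter than that bond at the E-alkene transition state, 2.29 Å, and the share of its change in bond order that C6-C2 has made at the Z-alkene transition state, 59%, is smaller than that at the E-alkene transition state, 67%. Does the balance between the two breaking bonds differ as well? At the Z-alkene transition state, C6-C2 and C3-C2 are about equally far along, whereas C6-C2 is further along than C3-C2 at the E-alkene transition state.

What do the barriers look like with the method that gave the geometries? In the calculation, the barrier in electronic energy above the reactant at its lowest located minimum at B3LYP-D3(BJ)/def2-SVP in the gas phase on the Z-alkene path, 53.6 kcal/mol, is lower than that on the E-alkene path, 58.0 kcal/mol.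

The other breaking bond, C3-C2, remains to be checked. C3-C2 at the E-alkene transition state, 2.01 Å, is shorter than that bond at the Z-alkene transition state, 2.10 Å. Does the barrier go along with the C3-C2 distance at the transition state?

In this pair the lower barrier in electronic energy above the reactant at its lowest located minimum at ωB97M-V/def2-TZVP//B3LYP-D3(BJ)/def2-SVP in the gas phase goes with the longer C3-C2 distance at the transition state.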